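`COC(=O)[c:7]1c(=O)o[cH:3][cH:2][cH:5]1.C/[CH:1]=[CH:9]/Cl`

In the ring molecule, C7 carries the ester group and stands next to the lactone carbonyl carbon, while C3 stands next to the ring oxygen. In the alkene, C1 carries a methyl group and C9 a chlorine atom. The reaction as drawn is `COC(=O)[c:7]1c(=O)o[cH:3][cH:2][cH:5]1.C/[CH:1]=[CH:9]/Cl>>COC(=O)[C@@:7]12C(=O)O[C@@H:3]([CH:2]=[CH:5]1)[C@H:9](Cl)[C@H:1]2C`. As drawn, from left to right, this step is a Diels-Alder reaction of a 2-pyrone with an alkene. Two bonds form, C7-C1 and C3-C9, while C5-C2 rises to a double bond and C1-C9 drops to a single bond.

The forecaster reasoned that the ester group on C7 would make the ring an electron-poor diene. It judged the polarity match with the alkene to be modest. The forecaster assumed that the ring would have to give up some delocalization. It expected further cost from a quaternary centre at C7 with the methyl group on C1 close by. The alkene was thought to be a weakly activated partner, and that should add to the barrier. The forecaster reasoned that turning two pi bonds into two sigma bonds would pay strongly. It expected the lost delocalization, the bicyclic lactone bridge and the quaternary centre to offset part of that gain, so the reaction should end clearly downhill yet short of an unhindered cycloaddition.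

To give these structures energies, barriers are counted from the separated molecules; unless something else is named they are given in electronic energy, in the gas phase, at ωB97M-V/def2-TZVP//B3LYP-D3(BJ)/def2-SVP. The calculation finds a barrier of 21.5 kcal/mol in electronic energy above the separated molecules at ωB97M-V/def2-TZVP//B3LYP-D3(BJ)/def2-SVP in the gas phase. On the height of the climb, the blind forecast of 26.0 kcal/mol for the barrier in electronic energy above the separated molecules at ωB97M-V/def2-TZVP//B3LYP-D3(BJ)/def2-SVP in the gas phase was 4.5 kcal/mol too high.

A second starting point is the complex that the two partners form. That zero gives a barrier of 27.3 kcal/mol in electronic energy above the complex of the two partners at ωB97M-V/def2-TZVP//B3LYP-D3(BJ)/def2-SVP in the gas phase.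

The geometries can stay fixed while the energy method changes. With the saddle point and the minima on both sides kept as optimised at B3LYP-D3(BJ)/def2-SVP, the barrier in electronic energy above the separated molecules in the gas phase comes to 17.1 kcal/mol at B3LYP-D3(BJ)/def2-SVP, 30.8 kcal/mol at B3LYP/6-31G(d), 18.4 kcal/mol at M06-2X/6-31G(d), 20.8 kcal/mol at ωB97X-D/def2-SVP and 21.5 kcal/mol at ωB97M-V/def2-TZVP. Set against the geometry's own level, in electronic energy in the gas phase, the change from B3LYP-D3(BJ)/def2-SVP to M06-2X/6-31G(d)//B3LYP-D3(BJ)/def2-SVP raises the barrier, counted from the separated molecules, by 1.3 kcal/mol. Likewise, in electronic energy in the gas phase, the change from B3LYP-D3(BJ)/def2-SVP to ωB97X-D/def2-SVP//B3LYP-D3(BJ)/def2-SVP raises the barrier, counted from the separated molecules, by 3.7 kcal/mol. On the same footing, in electronic energy in the gas phase, the change from B3LYP-D3(BJ)/def2-SVP to B3LYP/6-31G(d)//B3LYP-D3(BJ)/def2-SVP raises the barrier, counted from the separated molecules, by 13.7 kcal/mol.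

Beyond the saddle point lies the bridged lactone `COC(=O)[C@]12C=C[C@H](OC1=O)[C@H](Cl)[C@H]2C`. The step has a -31.5 kcal/mol reaction energy in electronic energy between the separate, relaxed molecules of the two sides at ωB97M-V/def2-TZVP//B3LYP-D3(BJ)/def2-SVP in the gas phase. The blind forecast of -18.0 kcal/mol for the reaction energy in electronic energy between the separate, relaxed molecules of the two sides at ωB97M-V/def2-TZVP//B3LYP-D3(BJ)/def2-SVP in the gas phase was 13.5 kcal/mol too high. The path has a -25.6 kcal/mol reaction energy in electronic energy between the minima at the two ends of the path at ωB97M-V/def2-TZVP//B3LYP-D3(BJ)/def2-SVP in the gas phase. The geometries give a -16.9 kcal/mol reaction energy in electronic energy between the minima at the two ends of the path at B3LYP-D3(BJ)/def2-SVP in the gas phase.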